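`[CH3:4][OH:7].CC(C)C[C:9](C(F)(F)F)=[O:8]`

Which quantity changes along with the barrier when only one group on C9 is swapped?

I start from one member as drawn: `[CH3:4][OH:7].CC(C)C[C:9](C(F)(F)F)=[O:8]>>[CH2:4]=[O:7].CC(C)C[C@@H:9](C(F)(F)F)[OH:8]`. I read it atom by atom. Methanol, `[CH3:4][OH:7]`, comes in with H4 on C4 and H7 on O7. A ketone, `CC(C)C[C:9](=[O:8])C(F)(F)F`, comes in with C9 doubly bonded to O8. Formaldehyde, `[CH2:4]=[O:7]`, goes out, and the ketone has become the alcohol `CC(C)C[C@H:9]([OH:8])C(F)(F)F`. Both hydrogens have changed partners. The former H4 now sits on C9, and the former H7 now sits on O8.

So I write down the bond changes. H4-C9 forms. H7-O8 forms. H4-C4 breaks. O7-H7 breaks. C4-O7 rises to a double bond. C9-O8 drops to a single bond. That makes two bonds forming and two breaking, all in the same step. Every member does exactly this, with the same methanol and the same labels. Every member also has a trifluoromethyl group on C9. That part is settled.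

Now the part that varies, which is the other group on C9. It is bonded directly to the carbon that receives H4, so I look at each one in turn. In the isobutyl member, drawn above, a methylene carbon sits on C9, and the next carbon along branches into two methyl groups. In `[O:8]=[C:9](C(F)F)C(F)(F)F` the group is difluoromethyl: a single carbon on C9 with two fluorines and one hydrogen. In `[O:8]=[C:9](c1ccccc1Cl)C(F)(F)F` it is 2-chlorophenyl: a benzene ring bonded to C9, with chlorine on the ring carbon right next to the point of attachment. In `N#Cc1cccc([C:9](=[O:8])C(F)(F)F)c1` it is 3-cyanophenyl: again a benzene ring on C9, with the cyano group one ring position further out.

I sort them by what is drawn. The isobutyl and difluoromethyl members put a saturated carbon on C9. The 2-chlorophenyl and 3-cyanophenyl members put a ring carbon there. Within the first pair, the fluorines sit on the attached carbon in one member only. Within the second pair, the ring substituent differs both in kind and in place.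

I have my questions. How high is each barrier? How far have the bonds come at the top of the climb? What charge does C9 carry there? What does the whole reaction release or cost?

Energies come now. What follows is electronic energy at ωB97M-V/def2-TZVP on geometries from B3LYP-D3(BJ)/def2-SVP in the gas phase wherever nothing else is named, with each barrier counted from the separated molecules.

The four members line up in rising order of the barrier in electronic energy above the separated molecules at ωB97M-V/def2-TZVP//B3LYP-D3(BJ)/def2-SVP in the gas phase: the difluoromethyl member, 23.5 kcal/mol; the 2-chlorophenyl member, 25.9 kcal/mol; the 3-cyanophenyl member, 29.6 kcal/mol, and the isobutyl member, 29.7 kcal/mol, about the same. The spread comes to a range of 6.2 kcal/mol between the lowest and the highest value of the barrier in electronic energy above the separated molecules at ωB97M-V/def2-TZVP//B3LYP-D3(BJ)/def2-SVP in the gas phase in the series.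

Next, the top of the climb. The bond orders are of Wiberg's kind, in the IAO basis and the charges are IAO charges, at B3LYP-D3(BJ)/def2-SVP. Where on the path does the saddle point sit? The transition state is central in all four members.

How evenly do the four bonds move? I take the members one at a time. The four forming and breaking bonds have made 50% of their change in bond order on average at the transition state of the isobutyl member, and H4-C9, H7-O8, H4-C4 and O7-H7 are about equally far along at the transition state of the isobutyl member. Turning to the cyano compound, the four forming and breaking bonds have made 51% of their change in bond order on average at the transition state of the 3-cyanophenyl member, and H4-C9, H7-O8, H4-C4 and O7-H7 are about equally far along at the transition state of the 3-cyanophenyl member.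

For the chlorine compound I follow each hydrogen separately. The four forming and breaking bonds have made 47% of their change in bond order on average at the transition state of the 2-chlorophenyl member. H4-C4 and H4-C9 are about equally far along at the transition state of the 2-chlorophenyl member, and H7-O8 and O7-H7 are about equally far along at the transition state of the 2-chlorophenyl member.

I do the same for the remaining member. The four forming and breaking bonds have made 49% of their change in bond order on average at the transition state of the difluoromethyl member. At the transition state of the difluoromethyl member, H4-C4 and H4-C9 are about equally far along, and H7-O8 and O7-H7 are about equally far along at the transition state of the difluoromethyl member. At the transition state of the difluoromethyl member, H4-C9 and H7-O8 are about equally far along.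

One index covers the evenness of each member. The calculation has a synchronicity of 0.99 at the transition state of the isobutyl member and a synchronicity of 0.99 at the transition state of the 3-cyanophenyl member. Beside those stand a synchronicity of 0.96 at the transition state of the 2-chlorophenyl member and a synchronicity of 0.96 at the transition state of the difluoromethyl member.

How long is the bond that H4 is leaving? The optimised structures have H4-C4 measuring 1.36 Å at the transition state of the difluoromethyl member and H4-C4 measuring 1.34 Å at the transition state of the 2-chlorophenyl member. The remaining two have H4-C4 measuring 1.35 Å at the transition state of the 3-cyanophenyl member and H4-C4 measuring 1.35 Å at the transition state of the isobutyl member.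

I turn to the carbon that receives H4, the one bearing the varied group. In rising order of the charge on C9 at the transition state: the difluoromethyl member, 0.17 e; the 3-cyanophenyl member, 0.20 e, and the 2-chlorophenyl member, 0.21 e, and the isobutyl member, 0.22 e, about the same.

One quantity remains, the energy of the whole reaction. For the full change from both reactants to both products, the members stand in rising order of the reaction energy in electronic energy between the separate, relaxed molecules of the two sides at ωB97M-V/def2-TZVP//B3LYP-D3(BJ)/def2-SVP in the gas phase: the difluoromethyl member, -7.3 kcal/mol; the 2-chlorophenyl member, -3.9 kcal/mol; the 3-cyanophenyl member, 0.1 kcal/mol, and the isobutyl member, 0.7 kcal/mol, about the same.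

Does the reaction energy go along with the barrier here?

Among the four members, in every pair that differs in both, the lower barrier in electronic energy above the separated molecules at ωB97M-V/def2-TZVP//B3LYP-D3(BJ)/def2-SVP in the gas phase goes with the lower reaction energy between the separate, relaxed molecules of the two sides.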